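`C=C/[CH:4]=[N+:1](/C)[O-:8].FC[C:9]#[CH:5]>>C=C[C@@H:4]1[N:1](C)[O:8][CH:5]=[C:9]1CF`

`C=C/[CH:4]=[N+:1](/C)[O-:8].FC(F)C[C:9]#[CH:5]>>C=C[C@H:4]1[N:1](C)[O:8][CH:5]=[C:9]1CC(F)F`

One class holds both reactions shown: taken from left to right as drawn, either one is a 1,3-dipolar cycloaddition of a nitrone to an alkyne.

The single change between the two structures is one group on the methylene carbon of the alkyne: the fluoro member has a fluorine atom there, the difluoromethyl member a difluoromethyl group. On the left-hand side of each reaction stand two molecules. One is the nitrone, identical in the two members, with a vinyl group on C4 and a methyl group on N1. The other is a terminal alkyne, whose triple bond joins C5, which bears hydrogen, to C9, which bears the methylene carbon. On the right-hand side stands one molecule, with a five-membered ring running through C4, N1, O8, C5 and C9 in that sequence. In both members, the right-hand side has two bonds that the left-hand side lacks: C4-C9 and O8-C5. C4-N1, double on the left, drops to a single bond. C9-C5, triple on the left, is a double bond on the right. The positive charge on N1 and the negative charge on O8 are gone from the drawing. The changed group stands one carbon away from C9, attached to the methylene carbon bonded to C9; on the right-hand side that methylene carbon lies outside the ring.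

Structures are not part of the comparison: reactants and products are those optimised at B3LYP-D3(BJ)/def2-SVP for both levels; two reaction energies within 1.0 kcal/mol of each other are too close to call; otherwise the more negative one is named as the lower; the four reaction energies are electronic energies, computed for the gas phase; right-hand side less left-hand side, taken between the separate, relaxed molecules of the two sides: that is either member's reaction energy.

The fluoro member's reaction energy at B3LYP-D3(BJ)/def2-SVP amounts to -46.1 kcal/mol, the difluoromethyl member's to -44.5 kcal/mol; the fluoro member's reaction energy is the lower of the two, by 1.6 kcal/mol.

At ωB97M-V/def2-TZVP the fluoro member shows a reaction energy of -48.3 kcal/mol, the difluoromethyl member one of -45.9 kcal/mol; the fluoro member's reaction energy is the lower of the two, by 2.4 kcal/mol.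

Subtracting the fluoro member's reaction energy from the difluoromethyl member's gives the energy of a formal exchange: the difluoromethyl member's reaction forwards, the fluoro member's backwards.

The shifts from B3LYP-D3(BJ)/def2-SVP to ωB97M-V/def2-TZVP are -2.2 kcal/mol (the fluoro member) and -1.4 kcal/mol (the difluoromethyl member); the difference reads +1.6 kcal/mol at B3LYP-D3(BJ)/def2-SVP and +2.4 kcal/mol at ωB97M-V/def2-TZVP and so changes by 0.8 kcal/mol.

Within the class (293 counted pairs from 297 reactions), this change of level shifts a reaction energy by 0.9 kcal/mol and the difference within a pair by 0.7 kcal/mol, median sizes; in eight pairs out of ten the difference changes by at most 1.9 kcal/mol; a lower member is named at B3LYP-D3(BJ)/def2-SVP in 188 pairs; at ωB97M-V/def2-TZVP that member stays lower in 174, gives way in none, and the call is too close in 14; this pair was itself counted.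

Looking ahead to the next pair of this class, carry the difference at B3LYP-D3(BJ)/def2-SVP over unchanged; eight times out of ten the difference at ωB97M-V/def2-TZVP lies within 1.9 kcal/mol of that; the lower member stays the lower in 174 of 188 pairs that can be ranked; for a single reaction energy the median shift is 0.9 kcal/mol, above the difference's 0.7 kcal/mol yet under two times that; agreement between the two settings is counted; the accuracy of either level is a separate matter.

The rule, applied to this pair, misses by 0.8 kcal/mol, within the 1.9 kcal/mol allowed; and the fluoro member keeps the lower reaction energy from B3LYP-D3(BJ)/def2-SVP to ωB97M-V/def2-TZVP.

How often such an estimate holds was counted on some computed cases of the class; for further cases it may hold less often.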